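Let us write the step on the board: `C[Si](C)(C)Cc1cc[c:3](-[c:2]2[n:6][o:7][c:1](=O)[o:8]2)o1>>C[Si](C)(C)Cc1cc[c:3]([N:6]=[C:2]=[O:8])o1.O=[C:1]=[O:7]`.

We begin with the bonds. C3-N6 forms, while C3-C2 breaks, N6-O7 breaks and C1-O8 breaks. That makes one bond formed and three bonds broken. O7-C1 rises to a double bond, and C2-O8 rises to a double bond as well. On the left, the furan carbon C3 is bonded to C2 of a five-membered ring, and we trace that ring as C2, N6, O7, C1 and O8. On the right, C3 is bonded to N6, N6 to C2 and C2 to O8, while C1 and O7 leave as carbon dioxide. The trimethylsilylmethyl group on the furan stands outside our list of bonds. The step drawn here, read from left to right, is a loss of carbon dioxide from a dioxazolone to an isocyanate (the Lossen type).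

How high is the pass that this reshuffling has to cross? And how much of that number belongs to the level we choose? The saddle point and the minima on both sides are optimised at B3LYP-D3(BJ)/def2-SVP, and every other level here is a single point on those same structures. The setting, unless another is named: electronic energy, B3LYP-D3(BJ)/def2-SVP, the gas phase, with a barrier measured from the reactant at its lowest located minimum.

We keep the geometry's own level as our reference and take the other five in turn, writing each shift on its own line. On the opening line, from B3LYP-D3(BJ)/def2-SVP to B3LYP/6-31G(d)//B3LYP-D3(BJ)/def2-SVP the barrier, counted from the reactant at its lowest located minimum, falls by 1.4 kcal/mol; both barriers are in electronic energy in the gas phase. Next, from B3LYP-D3(BJ)/def2-SVP to M06-2X/6-311+G(d,p)//B3LYP-D3(BJ)/def2-SVP the barrier, counted from the reactant at its lowest located minimum, rises by 5.7 kcal/mol; both barriers are in electronic energy in the gas phase. On the third line, from B3LYP-D3(BJ)/def2-SVP to PBE0-D3(BJ)/def2-TZVP//B3LYP-D3(BJ)/def2-SVP the barrier, counted from the reactant at its lowest located minimum, rises by 3.8 kcal/mol; both barriers are in electronic energy in the gas phase. Then, from B3LYP-D3(BJ)/def2-SVP to ωB97M-V/def2-TZVP//B3LYP-D3(BJ)/def2-SVP the barrier, counted from the reactant at its lowest located minimum, rises by 4.0 kcal/mol; both barriers are in electronic energy in the gas phase. To close the column, from B3LYP-D3(BJ)/def2-SVP to ωB97X-D/6-311+G(d,p)//B3LYP-D3(BJ)/def2-SVP the barrier, counted from the reactant at its lowest located minimum, rises by 1.8 kcal/mol; both barriers are in electronic energy in the gas phase.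

Now we write the heights themselves beside those lines, in the same order, with the geometry's own level at the head. In full, one set of structures, the saddle point and the minima on both sides as optimised at B3LYP-D3(BJ)/def2-SVP, gives a barrier in electronic energy above the reactant at its lowest located minimum in the gas phase of 38.9 kcal/mol at B3LYP-D3(BJ)/def2-SVP, 37.5 kcal/mol at B3LYP/6-31G(d), 44.6 kcal/mol at M06-2X/6-311+G(d,p), 42.7 kcal/mol at PBE0-D3(BJ)/def2-TZVP, 42.9 kcal/mol at ωB97M-V/def2-TZVP and 40.7 kcal/mol at ωB97X-D/6-311+G(d,p).

One question remains on the board: what lies between the two ends of the step, with the furan reactant on one side and the isocyanate and carbon dioxide, each relaxed, on the other? We start this column with a reaction energy of -41.0 kcal/mol in electronic energy between the separate, relaxed molecules of the two sides at B3LYP-D3(BJ)/def2-SVP in the gas phase. Beneath it we write a reaction energy of -39.1 kcal/mol in electronic energy between the separate, relaxed molecules of the two sides at B3LYP/6-31G(d)//B3LYP-D3(BJ)/def2-SVP in the gas phase. The next line carries a reaction energy of -42.0 kcal/mol in electronic energy between the separate, relaxed molecules of the two sides at M06-2X/6-311+G(d,p)//B3LYP-D3(BJ)/def2-SVP in the gas phase. Then comes a reaction energy of -36.5 kcal/mol in electronic energy between the separate, relaxed molecules of the two sides at PBE0-D3(BJ)/def2-TZVP//B3LYP-D3(BJ)/def2-SVP in the gas phase. The line after that holds a reaction energy of -38.4 kcal/mol in electronic energy between the separate, relaxed molecules of the two sides at ωB97M-V/def2-TZVP//B3LYP-D3(BJ)/def2-SVP in the gas phase. The column closes with a reaction energy of -44.5 kcal/mol in electronic energy between the separate, relaxed molecules of the two sides at ωB97X-D/6-311+G(d,p)//B3LYP-D3(BJ)/def2-SVP in the gas phase.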